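Which bonds have to be made and broken in `O=[c:3]1[o:2][c:8](-c2cccc(-c3ccco3)c2)[n:1][s:5]1>>O=[C:3]=[O:2].c1cc(-c2ccco2)cc([C:8]#[N+:1][S-:5])c1`, and how much does the barrier of this step depend on the kind of calculation?

Two bonds have to break, C8-O2 and S5-C3. What gets made is extra bonding within two bonds that stay, C8-N1 and C3-O2. The step drawn here, read from left to right, is a loss of carbon dioxide from a 1,3,4-oxathiazol-2-one to a nitrile sulfide.

Take the reactant atom by atom. It holds a five-membered ring of C3, O2, C8, N1 and S5, with S5 joined back to C3. C3 is a carbonyl carbon: it bears an oxygen outside the ring through a double bond, and its ring neighbours are O2 and S5. O2 bridges C3 and C8. C8 bears the one substituent on the ring, a phenyl ring, and it is joined to N1 by a double bond. N1 bears no substituent and links C8 to S5 through the nitrogen-sulfur bond. S5 has N1 and C3 as its two neighbours. The phenyl ring carries a furan ring at the meta position relative to C8, attached through the furan carbon next to the furan oxygen. Neither of these two outer rings takes part in the bond changes as drawn.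

Breaking C8-O2 and S5-C3 splits the five-membered ring into two molecules. In carbon dioxide, C3-O2 rises to a double bond, and C3 now bears two double bonds to oxygen. In the other product, C8-N1 is drawn as a triple bond, N1 bears a formal positive charge, and S5 bears a formal negative charge and is bonded to N1 alone.

Both barriers are electronic energies in the gas phase, counted from the reactant at its lowest located minimum, on geometries from B3LYP-D3(BJ)/def2-SVP. Between B3LYP/def2-SVP and B3LYP-D3(BJ)/def2-SVP this step's barrier moves by -0.2 kcal/mol: from 33.8 kcal/mol to 33.6 kcal/mol. The class's own record, 170 steps computed alike: a median move of -0.2 kcal/mol, eight of ten from -0.4 kcal/mol to -0.1 kcal/mol: this step lies inside that span. The class's median move, -0.2 kcal/mol, is small: what counts on a next step of this class computed alike is the allowance: the barrier at B3LYP/def2-SVP with the median added came within 0.2 kcal/mol of the barrier at B3LYP-D3(BJ)/def2-SVP in eight of ten or more of these steps. For this step too the sum came within the allowance: 33.6 kcal/mol, 0.0 kcal/mol from its barrier at B3LYP-D3(BJ)/def2-SVP; without the median added the miss is 0.2 kcal/mol; this step is itself among the 170 steps counted. This step's barrier is better taken from ωB97M-V/def2-TZVP, which on the same geometries gives 41.1 kcal/mol.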